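I start from what is drawn. The first molecule is `C=CC[N+:2](=[CH2:6])[O-:8]`. N2 carries the allyl group, a double bond to the unsubstituted methylene C6, and the negatively charged O8. N2 itself bears the formal positive charge. The second molecule is `[CH:4]#[CH:7]`, with nothing but hydrogen on C4 and C7.

Now the bonds. C6-C4 forms. O8-C7 forms. C6-N2 drops to a single bond. C4-C7 drops to a double bond. The reacting atoms C6, N2, O8, C7 and C4 close a ring of five atoms, and I arrive at `C=CCN1CC=CO1`.

How high is the climb? The forecaster reasoned that the allyl group would act as a plain alkyl group on nitrogen. It reasoned that the bare methylene end should keep the first molecule reactive. The forecaster thought that the alkyne, lacking any group to bring its empty orbital closer, would give a middling orbital gap and a barrier of the usual size for such an addition.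

How much energy comes out? The forecaster argued that trading two pi bonds for two sigma bonds should release energy. It expected the retained ring double bond to trim that gain.

I fix the convention now: barriers are counted from the separated molecules; unless something else is named they are given in electronic energy, in the gas phase, at ωB97M-V/def2-TZVP//B3LYP-D3(BJ)/def2-SVP. For this saddle point the calculation finds a barrier of 13.2 kcal/mol in electronic energy above the separated molecules at ωB97M-V/def2-TZVP//B3LYP-D3(BJ)/def2-SVP in the gas phase. On the height of the climb, the blind forecast of 15.0 kcal/mol for the barrier in electronic energy above the separated molecules at ωB97M-V/def2-TZVP//B3LYP-D3(BJ)/def2-SVP in the gas phase came out 1.8 kcal/mol too high, which counts as a hit. The products come next, with a reaction energy in electronic energy between the separate, relaxed molecules of the two sides at ωB97M-V/def2-TZVP//B3LYP-D3(BJ)/def2-SVP in the gas phase that comes to -52.2 kcal/mol. The blind forecast of -36.0 kcal/mol for the reaction energy in electronic energy between the separate, relaxed molecules of the two sides at ωB97M-V/def2-TZVP//B3LYP-D3(BJ)/def2-SVP in the gas phase came out 16.2 kcal/mol too high.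

One saddle point, several numbers. I go through the levels: keeping the structures of the saddle point and of the minima on both sides as B3LYP-D3(BJ)/def2-SVP gave them, the barrier in electronic energy above the separated molecules in the gas phase is 8.3 kcal/mol at B3LYP-D3(BJ)/def2-SVP, 13.6 kcal/mol at ωB97X-D/6-311+G(d,p), 10.8 kcal/mol at ωB97X-D/def2-SVP and 13.2 kcal/mol at ωB97M-V/def2-TZVP. Now each shift against the level of the geometry. With the small basis, set against B3LYP-D3(BJ)/def2-SVP, ωB97X-D/def2-SVP//B3LYP-D3(BJ)/def2-SVP raises the barrier, counted from the separated molecules, by 2.5 kcal/mol, both in electronic energy in the gas phase. Changing the basis as well, set against B3LYP-D3(BJ)/def2-SVP, ωB97X-D/6-311+G(d,p)//B3LYP-D3(BJ)/def2-SVP raises the barrier, counted from the separated molecules, by 5.3 kcal/mol, both in electronic energy in the gas phase.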